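Which bonds change when this ketene meets this alkyne, and what stands on the carbons that react?

Look at the groups around the reacting atoms in `O=[C:9]=[C:6](Cl)Cl.CC(=O)[C:4]#[C:5][Si](C)(C)C>>CC(=O)[C:4]1=[C:5]([Si](C)(C)C)[C:9](=O)[C:6]1(Cl)Cl`. The step drawn here, read from left to right, is a [2+2] cycloaddition of a ketene with an alkyne to a cyclobutenone.

On the left stand two molecules. One is dichloroketene: C6 bears two chlorine atoms and is doubly bonded to C9, and C9 is doubly bonded to an oxygen atom. The other is an alkyne whose triple bond joins C4 and C5. C4 bears an acetyl group, attached through its carbonyl carbon, and C5 bears a trimethylsilyl group, attached through silicon.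

On the right stands one molecule, a ring of four carbon atoms with a ketone in it. Two new bonds are present there. C6-C4 forms between the carbon with the two chlorine atoms and the alkyne carbon with the acetyl group. C9-C5 forms between the central carbon of the ketene and the alkyne carbon with the silyl group. C6-C9 drops to a single bond. C5-C4 drops to a double bond, the one double bond of the ring.

Each reaction energy is taken between the separate, relaxed molecules of the two sides; the comparison is of electronic energies in the gas phase; both levels are run on one set of geometries, from B3LYP-D3(BJ)/def2-SVP. For this step the calculation gives a reaction energy of -56.5 kcal/mol at B3LYP-D3(BJ)/def2-SVP and of -51.4 kcal/mol at ωB97M-V/def2-TZVP; that is a shift of +5.1 kcal/mol. For this class (108 counted steps), the same change of level shifts the reaction energy by +2.4 kcal/mol in the median, by +0.3 kcal/mol to +3.7 kcal/mol in eight of ten; this step is among those counted and lies over that span. With a further step of this class in hand, add 2.4 kcal/mol to the value at B3LYP-D3(BJ)/def2-SVP, and the result estimates that step's reaction energy at ωB97M-V/def2-TZVP, give or take 2.1 kcal/mol (how far that span reaches from its median); such a margin covers the move from one level to the other and says nothing of the error left at the second; a margin of more than half the median (2.1 kcal/mol on 2.4 kcal/mol) leaves the sign of the shift settled in eight cases of ten and its size open between +0.3 kcal/mol and +3.7 kcal/mol: what carries over is which way, not how far. This step by the rule: -56.5 kcal/mol plus 2.4 kcal/mol comes to -54.1 kcal/mol; at ωB97M-V/def2-TZVP the calculation gives -51.4 kcal/mol, 2.7 kcal/mol away, outside the margin; the rule aside, 5.1 kcal/mol separates the value at B3LYP-D3(BJ)/def2-SVP from the value at ωB97M-V/def2-TZVP.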